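Question: for the step `CC(=O)[N-:1]/[N+:4](C)=[N:3]/C.C1CC1[CH:5]=[CH2:7]>>CC(=O)[N:1]1[N:4](C)[N:3](C)[C@@H:5](C2CC2)[CH2:7]1`, how long are the two forming bonds at the transition state, what does that transition state look like, and how high is the barrier?

The forecaster's first thought on seeing the structures was that the acetyl group on N1 would pull electron density out of that anionic end and lower the orbitals of the dipole. The alkene should then act mainly as the electron donor. The forecaster reasoned that the bare end C7 would be the more nucleophilic carbon, and that the cyclopropyl group on C5 would comfortably carry any electron deficiency arising there. The forecaster expected bond formation to be uneven. N1-C7 should be the more advanced bond. N3-C5 should stay longer since it would join the substituted carbon to the methylated nitrogen and would have to bring the cyclopropyl ring along. The forecaster reasoned that making two new single bonds from a double bond and a high-energy dipole would make the step strongly exothermic, yet it concluded that the transition state would be central. The forecaster judged that azimines would be reactive dipoles and that a monosubstituted alkene would be an easy partner, and it inferred the height of the barrier from these two thoughts.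

As drawn, from left to right, this step is a 1,3-dipolar cycloaddition of an azimine to an alkene.

Partner A is `C/[N:3]=[N+:4](\C)[N-:1]C(C)=O`, which bears N1, N3 and N4, and partner B is `[CH2:7]=[CH:5]C1CC1`, which bears C5 and C7.

In the drawn dipole, N4 stands between N1 and N3. N1 carries the acetyl group, while N4 and N3 each carry a methyl group. On the alkene, C5 carries the cyclopropyl ring and C7 is the bare methylene end. N3-C5 forms and N1-C7 forms, C5-C7 drops to a single bond, and N3-N4 drops to a single bond. The product holds a five-membered ring made of N1, N4, N3, C5 and C7.

The path followed here is the exo one. The path runs in one stage, and its saddle point carries a single imaginary frequency of 327i cm-1. On the contact at the substituted carbon, the calculation has N3-C5 measuring 2.21 Å at the transition state; the forecast of 2.40 Å for N3-C5 is 0.19 Å longer than the calculated value. The contact at the methylene end comes out with N1-C7 measuring 2.17 Å; the forecast of 2.15 Å for N1-C7 is 0.02 Å shorter than the calculated value and counts as a hit. N1-C7 at the transition state, 2.17 Å, is shorter than N3-C5, 2.21 Å. The finished ring holds N3-C5 measuring 1.48 Å at the product end of the path, beside N1-C7 measuring 1.47 Å. The motion across the saddle point involves both contacts: N3-C5 makes up 44% of the stretching of the two forming bonds in the imaginary mode, and N1-C7 makes up 56% of the stretching of the two forming bonds in the imaginary mode.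

Lengths alone leave open how much bonding has set in, and for that the electronic structure is needed. The charges are IAO charges and the bond orders are of Wiberg's kind, in the IAO basis, at B3LYP-D3(BJ)/def2-SVP. How far have the new bonds come? The optimised structure has a bond order of 0.32 for N3-C5 at the transition state and a bond order of 0.33 for N1-C7. The bonds of the two partners appear there with a bond order of 1.31 for N3-N4, a bond order of 1.54 for C5-C7 and a bond order of 1.23 for N4-N1. On average the two forming bonds stand at 33% of their change in bond order, and at the transition state, N1-C7 and N3-C5 are about equally far along. The blind forecast that the transition state would be central does not hold: this is an early transition state.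

That leaves the energies, and one convention covers them: barriers are counted from the complex of the two partners; unless something else is named they are given in electronic energy, in the gas phase, at ωB97M-V/def2-TZVP//B3LYP-D3(BJ)/def2-SVP. Over the whole step the calculation arrives at a reaction energy in electronic energy between the minima at the two ends of the path at ωB97M-V/def2-TZVP//B3LYP-D3(BJ)/def2-SVP in the gas phase that comes to -41.1 kcal/mol. What does it cost to bring each partner into its shape at the saddle point? The electronic distortion energy of partner B at B3LYP-D3(BJ)/def2-SVP in the gas phase, 5.5 kcal/mol, is smaller than that of partner A, 13.6 kcal/mol. Set against that cost is an electronic interaction energy of -16.9 kcal/mol between the two distorted partners at the transition state at B3LYP-D3(BJ)/def2-SVP in the gas phase. A first measure of the climb is a 2.1 kcal/mol barrier in electronic energy above the separated molecules at B3LYP-D3(BJ)/def2-SVP in the gas phase. The figure the question asks for is a 15.1 kcal/mol barrier in electronic energy above the complex of the two partners at ωB97M-V/def2-TZVP//B3LYP-D3(BJ)/def2-SVP in the gas phase. The blind forecast of 18.0 kcal/mol for the barrier in electronic energy above the complex of the two partners at ωB97M-V/def2-TZVP//B3LYP-D3(BJ)/def2-SVP in the gas phase lies 2.9 kcal/mol over the calculated value.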